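`C[C:7](Cl)=[CH2:4].Fc1cc(F)cc([C:9](=[O:10])[O:3][OH:1])c1>>C[C@:7]1(Cl)[CH2:4][O:1]1.Fc1cc(F)cc([C:9]([OH:10])=[O:3])c1`

`C[C:7](C(F)(F)F)=[CH2:4].Fc1cc(F)cc([C:9](=[O:10])[O:3][OH:1])c1>>C[C@:7]1(C(F)(F)F)[CH2:4][O:1]1.Fc1cc(F)cc([C:9]([OH:10])=[O:3])c1`

Read from left to right, both reactions drawn here are of one class: each is an epoxidation of an alkene by a peracid (the Prilezhaev reaction).

The oxidant is the same in the chloro member and the trifluoromethyl member: a peracid whose aryl ring carries two fluorine atoms. Its peracid group starts at the carbonyl carbon C9, which bears the carbonyl oxygen O10, and runs through O3 to O1, which holds H1. The partner in each member is a terminal alkene, with a methylene end C4 doubly bonded to C7, and C7 carries a methyl group. Both members also have the same bond changes. O1 passes to the alkene: C4-O1 and C7-O1 form, and O1-O3 breaks. H1 passes between two oxygen atoms: O1-H1 breaks and H1-O10 forms. C4-C7 drops to a single bond, O3-C9 rises to a double bond, and C9-O10 drops to a single bond.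

The one group that is changed stands on C7. In the chloro member it is a chlorine atom; in the trifluoromethyl member it is a trifluoromethyl group, attached through its carbon. In each member the group sits directly on an atom that receives a new bond to O1.

Each reaction gives two products. One is an epoxide, a three-membered ring of two carbons and one oxygen. In this ring, C7 bears the methyl group and the changed group. The other product is the same for both members: the carboxylic acid with the difluorinated aryl ring, with O3 as its carbonyl oxygen and the former H1 on O10.

Gaps of 1.0 kcal/mol or less are left uncalled; both members' barriers are counted from the separated molecules; the numbers compared are barriers at B3LYP-D3(BJ)/def2-SVP in the gas phase; each structure is optimised at B3LYP-D3(BJ)/def2-SVP, and the harmonic frequencies are computed on it at the same level; 298.15 K and 1 atm, ideal gas, are the conditions of the free energies; two freely moving molecules have become one body at the saddle point, which trades translation and rotation for vibration, and the free energy counts this trade where the electronic energy does not.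

In electronic energy the barrier is 12.1 kcal/mol for the chloro member and 13.8 kcal/mol for the trifluoromethyl member; the gap is 1.7 kcal/mol, and the lower barrier is the chloro member's.

The chloro member's barrier stands at 22.9 kcal/mol and the trifluoromethyl member's at 25.0 kcal/mol in free energy: the two lie 2.1 kcal/mol apart, and the chloro member has the lower barrier.

From electronic energy to free energy the chloro member's barrier moves by +10.8 kcal/mol and the trifluoromethyl member's by +11.2 kcal/mol; the gap, the trifluoromethyl member's barrier less the chloro member's, goes from +1.7 kcal/mol to +2.1 kcal/mol: a move of 0.4 kcal/mol.

Among 551 counted pairs that 404 reactions of the class form, the median size of a barrier's move is 10.9 kcal/mol, that of a gap's move 0.3 kcal/mol; 0.8 kcal/mol or less holds for eight of ten gaps; 390 of the pairs have a gap that is called in electronic energy: in free energy the order is kept in 361 of these, turned round in none and too close to call in 29; this pair is among those counted.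

When a further pair of the class is taken up, the gap in free energy is estimated as the gap in electronic energy, plus or minus 0.8 kcal/mol in eight cases of ten; a single barrier is another matter: its median move, 10.9 kcal/mol, is at least twice the gap's, 0.3 kcal/mol; these numbers are on the change of the kind of energy alone, not on how true the harmonic treatment is.

Here the gap moves by 0.4 kcal/mol and so lies within the 0.8 kcal/mol that eight of ten keep; the chloro member has the lower barrier in electronic energy and in free energy alike: the order holds.

How often such an estimate holds was counted on some computed cases of the class; for further cases it may hold less often.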